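`Br[C:8]#[N+:9][O-:3].COC(=O)[C:2](CO)=[CH2:5]`

Student: In this cycloaddition, how do I follow the two new bonds along the path, and where does the top of the climb lie?

Tutor: In the transition state, which has the ester carbonyl s-trans to the reacting double bond, look at the ring of five reacting atoms. Going round it, the atoms are C8, N9, O3, C2 and C5. Three of them come from `Br[C:8]#[N+:9][O-:3]`, where the bromine sits on C8, N9 carries the formal positive charge and O3 the formal negative one. The other two come from the alkene `COC(=O)[C:2](CO)=[CH2:5]`. There C5 is the methylene end, and C2 bears both the ester group and the hydroxymethyl group. The product is `COC(=O)[C@:2]1(CO)[O:3][N:9]=[C:8](Br)[CH2:5]1`, a five-membered ring made of these same atoms.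

Now read off the drawn structures what has to happen. C8-C5 forms, and O3-C2 forms. Inside the first partner, C8-N9 drops to a double bond. Inside the alkene, C5-C2 drops to a single bond. The bromine stays on C8, and the two groups on C2 stay where they are, so C2 ends up as the carbon that carries four different neighbours.

That leaves questions which the drawing leaves open. Where along the path is the transition state? How high is it? Do the two new bonds close together or one after the other?

Two conventions before any number. For the bonds, bond orders are Wiberg bond orders in the IAO basis and charges are IAO charges. For the energies, barriers are counted from the complex of the two partners; unless something else is named they are given in electronic energy, in the gas phase, at B3LYP-D3(BJ)/def2-SVP.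

Let us walk from the reactant end. The thing to watch is the pair of gaps that close the ring, one at the carbon end of the three-atom partner and one at its oxygen end. At the top of the climb, 25% into the stretch of the path in which the bonds change, the electronic energy at B3LYP-D3(BJ)/def2-SVP in the gas phase stands at 9.0 kcal/mol above the complex of the two partners; C8-C5 is 2.22 Å long (bond order 0.27), O3-C2 is 2.49 Å long (0.15). As for its place, the transition state comes at 25% of the stretch of the path in which the bonds change. The height of that saddle point comes out as a 9.0 kcal/mol barrier in electronic energy above the complex of the two partners at B3LYP-D3(BJ)/def2-SVP in the gas phase. A single-point energy on the same geometry puts it at a 12.0 kcal/mol barrier in electronic energy above the complex of the two partners at ωB97M-V/def2-TZVP//B3LYP-D3(BJ)/def2-SVP in the gas phase.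

Student: And past the top, what do I look at?

Tutor: Keep your eye on the same two gaps and on the energy, and read each gap against the value it had at the saddle point. Going on toward the product, 75% into the stretch of the path in which the bonds change, the electronic energy at B3LYP-D3(BJ)/def2-SVP in the gas phase stands at 18.5 kcal/mol below the complex of the two partners; C8-C5 is 1.58 Å long (bond order 0.93), O3-C2 is 1.97 Å long (0.61).

Student: So what about the sequence of the two new bonds?

Tutor: The calculation settles that for the path as a whole: along the path O3-C2 lags behind C8-C5.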